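How high is the barrier of the step `CO[C@@H:4]([CH:5]=[CH2:3])[CH2:6][C:2](F)=[CH2:1]>>CO/[CH:4]=[CH:5]\[CH2:3][CH2:1][C:2](F)=[CH2:6]`, and which number does "the barrier" stand for?

C4 carries a methoxy group and is bonded to C5 and C6. C5 is doubly bonded to C3. C2 carries a fluorine, is doubly bonded to C1 and is singly bonded to C6. The bond C3-C1 forms and C4-C6 breaks. C5-C4 and C6-C2 each rise to a double bond, while C3-C5 and C2-C1 each drop to a single bond. At the saddle point the reacting atoms form a ring of six atoms, in a chair.

The step drawn here, read from left to right, is a Cope rearrangement.

The forecaster reasoned that the ether oxygen on C4 would donate into the breaking bond and lower the barrier below that of the unsubstituted diene. It thought that the cis placing of the methoxy group should take a small part of that gain back. The fluorine on C2 was thought to have a roughly neutral effect. The forecaster expected the step to run downhill, because the oxygen lone pair should conjugate with the new double bond.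

For the numbers, the level is ωB97M-V/def2-TZVP//B3LYP-D3(BJ)/def2-SVP in the gas phase, the energies are given in electronic energy and a barrier is counted from the reactant at its lowest located minimum, unless something else is named.

The calculation finds a barrier of 39.4 kcal/mol above the reactant at its lowest located minimum, in electronic energy at ωB97M-V/def2-TZVP//B3LYP-D3(BJ)/def2-SVP in the gas phase.

The blind forecast of 32.0 kcal/mol for the barrier in electronic energy above the reactant at its lowest located minimum at ωB97M-V/def2-TZVP//B3LYP-D3(BJ)/def2-SVP in the gas phase was 7.4 kcal/mol too low.

Now the kind of energy changes, one term at a time. Zero-point energy comes first, with a barrier of 38.6 kcal/mol above the reactant at its lowest located minimum, in electronic energy with zero-point energy at ωB97M-V/def2-TZVP//B3LYP-D3(BJ)/def2-SVP in the gas phase.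

The enthalpy of activation is the difference in enthalpy between the saddle point and the reactant, which adds thermal terms to the zero-point-corrected energy gap.

Enthalpy comes out as a barrier of 37.8 kcal/mol above the reactant at its lowest located minimum, in enthalpy at ωB97M-V/def2-TZVP//B3LYP-D3(BJ)/def2-SVP in the gas phase.

The harmonic treatment of free energy gives a barrier of 40.6 kcal/mol above the reactant at its lowest located minimum, in free energy (harmonic, 1 atm) at ωB97M-V/def2-TZVP//B3LYP-D3(BJ)/def2-SVP in the gas phase. The low modes after Grimme bring a barrier of 39.7 kcal/mol above the reactant at its lowest located minimum, in free energy (low modes after Grimme, 1 atm) at ωB97M-V/def2-TZVP//B3LYP-D3(BJ)/def2-SVP in the gas phase. With that treatment and the other standard state, the answer is a barrier of 39.7 kcal/mol above the reactant at its lowest located minimum, in free energy (low modes after Grimme, 1 M) at ωB97M-V/def2-TZVP//B3LYP-D3(BJ)/def2-SVP in the gas phase.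

The geometries now stay fixed and the method changes: the barrier in electronic energy above the reactant at its lowest located minimum in the gas phase, always with the saddle point and the minima on both sides as optimised at B3LYP-D3(BJ)/def2-SVP, comes to 31.8 kcal/mol at B3LYP-D3(BJ)/def2-SVP, 35.4 kcal/mol at B3LYP/6-31G(d), 37.0 kcal/mol at M06-2X/def2-TZVP, 33.6 kcal/mol at PBE0-D3(BJ)/def2-SVP and 39.4 kcal/mol at ωB97M-V/def2-TZVP.

Continuum solvent comes last. At B3LYP-D3(BJ)/def2-SVP, in electronic energy, the SMD (solvation model based on density) continuum model of acetonitrile in place of the gas phase moves the barrier, counted from the reactant at its lowest located minimum, by 0.9 kcal/mol: the two values count as about the same, and at B3LYP-D3(BJ)/def2-SVP, in electronic energy, the SMD (solvation model based on density) continuum model of toluene in place of the gas phase moves the barrier, counted from the reactant at its lowest located minimum, by 0.4 kcal/mol: the two values count as about the same.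

The step leads to the product `C=C(F)CC/C=C\OC`. The calculation shows a -2.1 kcal/mol reaction energy between the reactant and the product, each at its lowest located minimum, in electronic energy at ωB97M-V/def2-TZVP//B3LYP-D3(BJ)/def2-SVP in the gas phase.

The blind forecast of -5.0 kcal/mol for the reaction energy in electronic energy between the reactant and the product, each at its lowest located minimum at ωB97M-V/def2-TZVP//B3LYP-D3(BJ)/def2-SVP in the gas phase was 2.9 kcal/mol too low.

The path has a -4.5 kcal/mol reaction energy between the minima at the two ends of the path, in electronic energy at ωB97M-V/def2-TZVP//B3LYP-D3(BJ)/def2-SVP in the gas phase.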